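A: Start with the drawing: `COC(=O)c1ccccc1[C:3]1=[CH:10][C:9](=[O:1])[C:6](=[O:8])[O:7]1>>COC(=O)c1ccccc1[C:3]([CH:10]=[C:9]=[O:1])=[O:7].[C-:6]#[O+:8]`. The five-membered ring runs through O7, C6, C9, C10 and C3. C6 carries the carbonyl oxygen O8 and sits between O7 and C9. C9 carries O1, and C3 carries the benzene ring, whose neighbouring position bears the ester group.

B: Which bonds have to change?

A: The step drawn here, read from left to right, is a loss of carbon monoxide from a furan-2,3-dione to an alpha-oxoketene. O7-C6 breaks and C6-C9 breaks, so C6 leaves with O8. O7-C3 rises to a double bond, C9-C10 rises to a double bond, and C10-C3 drops to a single bond.

B: What would one expect from the structures alone?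

A: The forecaster reasoned that two strong bonds would break at once. It pictured a triple bond developing in the leaving fragment with the ketene only partly formed. It expected a barrier that would need heating above room temperature, though short of pyrolysis. For the reaction energy, the forecaster reasoned that the gain from carbon monoxide and the conjugated alpha-oxoketene would be offset by the two lost sigma bonds. It expected the step to be uphill in electronic energy.

B: How high is the saddle point?

A: In what follows, barriers are counted from the reactant at its lowest located minimum; unless something else is named they are given in electronic energy, in the gas phase, at ωB97M-V/def2-TZVP//B3LYP-D3(BJ)/def2-SVP. The calculation finds a barrier in electronic energy above the reactant at its lowest located minimum at ωB97M-V/def2-TZVP//B3LYP-D3(BJ)/def2-SVP in the gas phase that comes to 27.6 kcal/mol. The blind forecast of 33.0 kcal/mol for the barrier in electronic energy above the reactant at its lowest located minimum at ωB97M-V/def2-TZVP//B3LYP-D3(BJ)/def2-SVP in the gas phase was 5.4 kcal/mol too high.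

B: Now go through the kinds of energy. What does zero-point energy do?

A: That count yields a barrier in electronic energy with zero-point energy above the reactant at its lowest located minimum at ωB97M-V/def2-TZVP//B3LYP-D3(BJ)/def2-SVP in the gas phase that comes to 24.7 kcal/mol.

B: And the enthalpy of activation?

A: The enthalpy of activation is the enthalpy of the saddle point minus that of the reactant, with vibrational and thermal terms included. Here the step has a barrier in enthalpy above the reactant at its lowest located minimum at ωB97M-V/def2-TZVP//B3LYP-D3(BJ)/def2-SVP in the gas phase that comes to 25.5 kcal/mol.

B: Free energy next, with its variants.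

A: The harmonic treatment brings a barrier in free energy (harmonic, 1 atm) above the reactant at its lowest located minimum at ωB97M-V/def2-TZVP//B3LYP-D3(BJ)/def2-SVP in the gas phase that comes to 23.3 kcal/mol. Grimme's handling of the low modes brings a barrier in free energy (low modes after Grimme, 1 atm) above the reactant at its lowest located minimum at ωB97M-V/def2-TZVP//B3LYP-D3(BJ)/def2-SVP in the gas phase that comes to 23.8 kcal/mol. On the molar standard state, the harmonic count stands as a barrier in free energy (harmonic, 1 M) above the reactant at its lowest located minimum at ωB97M-V/def2-TZVP//B3LYP-D3(BJ)/def2-SVP in the gas phase that comes to 23.3 kcal/mol. The low-mode count there stands as a barrier in free energy (low modes after Grimme, 1 M) above the reactant at its lowest located minimum at ωB97M-V/def2-TZVP//B3LYP-D3(BJ)/def2-SVP in the gas phase that comes to 23.8 kcal/mol.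

B: Where else can the count begin?

A: The minimum at the reactant end of the path is a starting point of its own, and from it the step shows a barrier in electronic energy above the minimum at the reactant end of the path at ωB97M-V/def2-TZVP//B3LYP-D3(BJ)/def2-SVP in the gas phase that comes to 27.6 kcal/mol.

B: Where does the step lead?

A: The path closes on a reaction energy of 11.4 kcal/mol in electronic energy between the minima at the two ends of the path at ωB97M-V/def2-TZVP//B3LYP-D3(BJ)/def2-SVP in the gas phase. Its ends also show a reaction energy of 17.5 kcal/mol in electronic energy between the minima at the two ends of the path at B3LYP-D3(BJ)/def2-SVP in the gas phase. The separated molecules show a reaction energy of 14.4 kcal/mol in electronic energy between the separate, relaxed molecules of the two sides at ωB97M-V/def2-TZVP//B3LYP-D3(BJ)/def2-SVP in the gas phase. The blind forecast of 8.0 kcal/mol for the reaction energy in electronic energy between the separate, relaxed molecules of the two sides at ωB97M-V/def2-TZVP//B3LYP-D3(BJ)/def2-SVP in the gas phase was 6.4 kcal/mol too low.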